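What exactly is drawn here, before anything is claimed about it? `COC(=O)c1cc[c:4]([N+:2]#[C-:3])cc1>>COC(=O)c1cc[c:4]([C:3]#[N:2])cc1` The ring has six carbon atoms. On the left, the ring carbon C4 carries N2, and N2 carries C3 at the end of the chain. N2 bears a formal positive charge and C3 a formal negative one. The ester group stands across the ring from C4, so it sits on neither reacting atom nor next to one. On the right, C4 carries C3, C3 carries N2, and neither of these atoms bears a formal charge. The step drawn here, read from left to right, is a rearrangement of an isocyanide to a nitrile. C4-N2 breaks and C4-C3 forms, while N2 and C3 stay joined by a triple bond as drawn. The ester group and the other ring atoms keep their bonds.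

What has to be known next? How high is the saddle point that carries C4 from N2 to C3? How far does that height depend on the level at which it is counted? And how do the two sides of the step stand to one another in energy?

A sceptic first asks where the structures come from. The saddle point and the minima on both sides were optimised at B3LYP-D3(BJ)/def2-SVP in gas phase, and every other level here is a single point on those geometries. Unless something else is named, an energy here is an electronic energy at B3LYP-D3(BJ)/def2-SVP in the gas phase, and a barrier is counted from the reactant at its lowest located minimum.

Which shifts does a change of level bring? The first two levels to test differ from the geometry's own in the basis set alone. Set against B3LYP-D3(BJ)/def2-SVP, B3LYP-D3(BJ)/6-31G(d)//B3LYP-D3(BJ)/def2-SVP lowers the barrier, counted from the reactant at its lowest located minimum, by 3.1 kcal/mol, both in electronic energy in the gas phase. Set against B3LYP-D3(BJ)/def2-SVP, B3LYP-D3(BJ)/def2-TZVP//B3LYP-D3(BJ)/def2-SVP lowers the barrier, counted from the reactant at its lowest located minimum, by 2.7 kcal/mol, both in electronic energy in the gas phase.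

The next test is another functional on the same basis set. Set against B3LYP-D3(BJ)/def2-SVP, PBE0-D3(BJ)/def2-SVP//B3LYP-D3(BJ)/def2-SVP moves the barrier, counted from the reactant at its lowest located minimum, by 1.0 kcal/mol, which counts as about the same, both in electronic energy in the gas phase.

What of the two levels that differ from the geometry's own in both functional and basis set? For the first of them, set against B3LYP-D3(BJ)/def2-SVP, M06-2X/def2-TZVP//B3LYP-D3(BJ)/def2-SVP lowers the barrier, counted from the reactant at its lowest located minimum, by 4.2 kcal/mol, both in electronic energy in the gas phase. For the second, set against B3LYP-D3(BJ)/def2-SVP, ωB97X-D/6-311+G(d,p)//B3LYP-D3(BJ)/def2-SVP lowers the barrier, counted from the reactant at its lowest located minimum, by 3.8 kcal/mol, both in electronic energy in the gas phase.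

Shifts alone leave the height itself open, so the barriers come now, in the same order. The starting point is a barrier in electronic energy above the reactant at its lowest located minimum at B3LYP-D3(BJ)/def2-SVP in the gas phase that comes to 42.4 kcal/mol. The first change of basis set brings a barrier in electronic energy above the reactant at its lowest located minimum at B3LYP-D3(BJ)/6-31G(d)//B3LYP-D3(BJ)/def2-SVP in the gas phase that comes to 39.3 kcal/mol. The second gives a barrier in electronic energy above the reactant at its lowest located minimum at B3LYP-D3(BJ)/def2-TZVP//B3LYP-D3(BJ)/def2-SVP in the gas phase that comes to 39.7 kcal/mol. The other functional on the same basis set gives a barrier in electronic energy above the reactant at its lowest located minimum at PBE0-D3(BJ)/def2-SVP//B3LYP-D3(BJ)/def2-SVP in the gas phase that comes to 41.4 kcal/mol. Of the last two levels, the first gives a barrier in electronic energy above the reactant at its lowest located minimum at M06-2X/def2-TZVP//B3LYP-D3(BJ)/def2-SVP in the gas phase that comes to 38.2 kcal/mol. The second gives a barrier in electronic energy above the reactant at its lowest located minimum at ωB97X-D/6-311+G(d,p)//B3LYP-D3(BJ)/def2-SVP in the gas phase that comes to 38.6 kcal/mol.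

One question remains: where does the product stand relative to the reactant? The step has a reaction energy in electronic energy between the separate, relaxed molecules of the two sides at B3LYP-D3(BJ)/def2-SVP in the gas phase that comes to -18.9 kcal/mol. The first change of basis set brings a reaction energy in electronic energy between the separate, relaxed molecules of the two sides at B3LYP-D3(BJ)/6-31G(d)//B3LYP-D3(BJ)/def2-SVP in the gas phase that comes to -20.9 kcal/mol. The second gives a reaction energy in electronic energy between the separate, relaxed molecules of the two sides at B3LYP-D3(BJ)/def2-TZVP//B3LYP-D3(BJ)/def2-SVP in the gas phase that comes to -20.4 kcal/mol. The other functional gives a reaction energy in electronic energy between the separate, relaxed molecules of the two sides at PBE0-D3(BJ)/def2-SVP//B3LYP-D3(BJ)/def2-SVP in the gas phase that comes to -19.4 kcal/mol. The last two levels remain, and the first gives a reaction energy in electronic energy between the separate, relaxed molecules of the two sides at M06-2X/def2-TZVP//B3LYP-D3(BJ)/def2-SVP in the gas phase that comes to -18.7 kcal/mol. The second gives a reaction energy in electronic energy between the separate, relaxed molecules of the two sides at ωB97X-D/6-311+G(d,p)//B3LYP-D3(BJ)/def2-SVP in the gas phase that comes to -20.5 kcal/mol.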